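`COC(=O)[N:5]=[N+:8]=[N-:3].COC(=O)CN1C(=O)[CH:6]=[CH:2]C1=O`

In the first molecule, N5 carries an ester group, a carbonyl bearing a methoxy group, and a chain of three nitrogens runs from N5 through N8 to the terminal N3. The second molecule is a five-membered ring in which a nitrogen lies between two carbonyl groups, and that nitrogen bears a methylene group capped by a further ester group. Within this ring, C6 and C2 are joined by a double bond; each carries one hydrogen and each is attached to one of the ring carbonyl groups. The reaction as drawn is `COC(=O)[N:5]=[N+:8]=[N-:3].COC(=O)CN1C(=O)[CH:6]=[CH:2]C1=O>>COC(=O)CN1C(=O)[C@@H:6]2[N:5](C(=O)OC)[N:8]=[N:3][C@@H:2]2C1=O`. Two bonds form, N5-C6 and N3-C2, and a new ring closes through N5, N8, N3, C2 and C6. C6-C2 drops to a single bond, and so does N5-N8. The step drawn here, read from left to right, is a 1,3-dipolar cycloaddition of an azide to an alkene.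

How high is the barrier of this step? From which point is it counted, and how far does the number move from one method to another?

Unless something else is named, an energy here is an electronic energy at ωB97M-V/def2-TZVP on geometries from B3LYP-D3(BJ)/def2-SVP in the gas phase and a barrier is counted from the separated molecules. On that convention, the calculation gives a barrier of 16.5 kcal/mol above the separated molecules, in electronic energy at ωB97M-V/def2-TZVP//B3LYP-D3(BJ)/def2-SVP in the gas phase. The separated molecules are one starting point, and the complex that the two partners form is another. With the complex as zero, the same saddle point carries a barrier of 22.8 kcal/mol above the complex of the two partners, in electronic energy at ωB97M-V/def2-TZVP//B3LYP-D3(BJ)/def2-SVP in the gas phase. How far apart do the two zeros lie on the functional that supplied the geometries? Counted from the complex of the two partners the barrier in electronic energy at B3LYP-D3(BJ)/def2-SVP in the gas phase is 10.7 kcal/mol higher than counted from the separated molecules. Keep basis-set superposition in mind: with a double-zeta basis, partners that sit close use each other's basis functions, so the complex and the saddle point both come out a few kcal/mol too low relative to the separated molecules.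

The next question concerns the method alone, with the structures held fixed. On the geometries optimised at B3LYP-D3(BJ)/def2-SVP, the saddle point's and those of the minima on both sides, the barrier in electronic energy above the separated molecules in the gas phase comes to 7.4 kcal/mol at B3LYP-D3(BJ)/def2-SVP, 19.9 kcal/mol at M06-2X/def2-TZVP, 14.2 kcal/mol at PBE0-D3(BJ)/def2-TZVP, 16.0 kcal/mol at ωB97X-D/6-311+G(d,p) and 16.5 kcal/mol at ωB97M-V/def2-TZVP. Three of these functionals can also be set against the one that supplied the geometries. In electronic energy in the gas phase, the change from B3LYP-D3(BJ)/def2-SVP to M06-2X/def2-TZVP//B3LYP-D3(BJ)/def2-SVP raises the barrier, counted from the separated molecules, by 12.5 kcal/mol. Next, in electronic energy in the gas phase, the change from B3LYP-D3(BJ)/def2-SVP to PBE0-D3(BJ)/def2-TZVP//B3LYP-D3(BJ)/def2-SVP raises the barrier, counted from the separated molecules, by 6.8 kcal/mol. Lastly, in electronic energy in the gas phase, the change from B3LYP-D3(BJ)/def2-SVP to ωB97X-D/6-311+G(d,p)//B3LYP-D3(BJ)/def2-SVP raises the barrier, counted from the separated molecules, by 8.6 kcal/mol.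

Where does the step lead? Its end point is the fused bicyclic product `COC(=O)CN1C(=O)[C@H:2]2[N:3]=[N:8][N:5](C(=O)OC)[C@H:6]2C1=O`, in which the new five-membered ring shares the C6-C2 bond with the original ring. The step has a reaction energy of -19.6 kcal/mol between the minima at the two ends of the path, in electronic energy at ωB97M-V/def2-TZVP//B3LYP-D3(BJ)/def2-SVP in the gas phase. It also has a reaction energy of -15.9 kcal/mol between the minima at the two ends of the path, in electronic energy at B3LYP-D3(BJ)/def2-SVP in the gas phase.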